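`CC(C)/[CH:5]=[S+:8]/[O-:6].c1coc([CH:3]=[CH2:7])n1>>CC(C)[C@@H:5]1[S:8][O:6][CH2:7][C@H:3]1c1ncco1`

`CC(C)/[CH:5]=[S+:8]/[O-:6].O=C[CH:3]=[CH2:7]>>CC(C)[C@H:5]1[S:8][O:6][CH2:7][C@@H:3]1C=O`

Each of the two reactions drawn here, read from left to right, is a 1,3-dipolar cycloaddition of a sulfine (a thiocarbonyl oxide) to an alkene.

The oxazol-2-yl member and the formyl member start from the same sulfine: C5 carries an isopropyl group and a hydrogen and is doubly bonded to S8, and S8 is bonded to O6. As drawn, S8 has a positive formal charge and O6 a negative one. Both alkenes have a terminal methylene carbon, C7, doubly bonded to C3, and C3 carries one hydrogen and the group that varies. In each reaction two bonds form, C5-C3 and O6-C7, and these join the two ends of the sulfine unit to the two alkene carbons. No bond breaks as drawn: C5-S8 drops to a single bond, and C3-C7 drops to a single bond. The one group that is changed stands directly on C3, an atom of a new bond. In the oxazol-2-yl member it is a five-membered ring holding oxygen and nitrogen, attached through the carbon between those two atoms. In the formyl member it is a carbon doubly bonded to oxygen and bearing a hydrogen. Each product is a neutral five-membered ring running through C5, S8, O6, C7 and C3, with the isopropyl group on C5 and the varied group on C3.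

Which barrier is the lower is said only for gaps over 1.0 kcal/mol; the energies in both media rest on the geometries optimised in the gas phase; every barrier below is an electronic energy at B3LYP-D3(BJ)/def2-SVP; both members' barriers are counted from the separated molecules. Each member's transition state is the exo one; the endo paths are not compared here.

In the gas phase the calculation gives 6.8 kcal/mol for the oxazol-2-yl member and 4.2 kcal/mol for the formyl member; the gap is 2.6 kcal/mol, and the lower barrier is the formyl member's.

For the oxazol-2-yl member the barrier in a conductor-like polarizable continuum model of acetonitrile is 10.0 kcal/mol, for the formyl member it is 7.2 kcal/mol, a gap of 2.8 kcal/mol with the formyl member as the lower.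

From the gas phase to the conductor-like model of acetonitrile the oxazol-2-yl member's barrier moves by +3.2 kcal/mol and the formyl member's by +3.0 kcal/mol; the formyl member's barrier less the oxazol-2-yl member's makes a gap of -2.6 kcal/mol before the change and of -2.8 kcal/mol after, a move of 0.2 kcal/mol.

Across 450 counted pairs of 356 reactions in this class, a single barrier moves by a median of 2.2 kcal/mol, the gap of a pair by a median of 0.7 kcal/mol, signs left aside; eight of ten gaps stay within 1.1 kcal/mol; taken over the 302 pairs whose gap is called in the gas phase: the same order in the conductor-like model of acetonitrile in 257, the other order in none, too close to call in 45; this pair is one of those counted.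

If a further pair of this class is in question, the gap in the gas phase carries over to the conductor-like model of acetonitrile as it is, within 1.1 kcal/mol in eight cases of ten; against a gap's 0.7 kcal/mol, a barrier's own median move is 2.2 kcal/mol: twice as much or more; what is counted is what the change of medium does to a pair's gap, not the error of the continuum model.

The gap of this pair moves by 0.2 kcal/mol, which lies within the 1.1 kcal/mol that covers eight cases of ten; the formyl member has the lower barrier in the gas phase and in the conductor-like model of acetonitrile alike: the order holds.

How often such an estimate holds was counted on some computed cases of the class; for further cases it may hold less often.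

The def2-SVP basis is too small for the bonds of oxidised sulfur. Outside that comparison, on the same geometries, the more reliable ωB97M-V/def2-TZVP gives gas-phase barriers of 18.4 kcal/mol for the oxazol-2-yl member and 16.1 kcal/mol for the formyl member.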